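Let us put the two structures side by side, `C[c:7]1[c:5](N)[nH][nH:4][c:6]1=[O:3]` on the left and `C[C:7](=[C:6]=[O:3])[C:5]1(N)N[NH:4]1` on the right, and begin where the forecaster began. The forecaster thought of the step as a shift of one nitrogen from a carbon of the ring to another ring carbon. We can read the rest off the drawing. N4 sits between the other ring nitrogen and the carbonyl carbon C6. N4-C6 breaks and N4-C5 forms. C5 carries the amino group and is already joined to the other ring nitrogen, so a ring of three atoms closes where a ring of five atoms stood. C6 is left with C7 and O3 as a ketene unit, and C7 keeps its methyl group. The atoms that react, N4, C5, C7 and C6, make a ring of four atoms at the transition state.

How high did the forecaster set the climb? The forecaster reasoned that the conjugation of the amino group, the ring nitrogens and the carbonyl group would all be given up. It reasoned that the product would be a small ring bearing a reactive ketene, and that nothing would help the shift along the way. On such grounds a very high barrier was expected. The forecaster argued that a product so high in energy should pull the transition state toward itself. It pictured N4 bridging both carbons, with the new bond expected to be close to its final length, and it thought the old bond would be stretched yet still holding.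

Now we turn to the calculation, and geometry comes before energy. The bond to be given up starts from N4-C6 at 1.42 Å at the reactant end of the path, and the bond to be made ends as N4-C5 at 1.45 Å at the product end of the path. Between these two marks the saddle point shows lengths of 1.93 Å for N4-C5 and 2.45 Å for N4-C6 at the transition state. For what these distances mean electronically we need a convention: the charges are IAO charges and the bond orders are of Wiberg's kind, in the IAO basis, at B3LYP-D3(BJ)/def2-SVP. The calculation then gives N4-C6 with a bond order of 0.16 at the transition state and N4-C5 with a bond order of 0.40. As for the sequence, along the path N4-C6 changes before N4-C5, and the path has a single stage. How does the migrating nitrogen look while it is between its two carbons? The calculation gives a charge of -0.29 e on N4 at the reactant end of the path and a charge of -0.56 e on N4 at the transition state.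

Then the energies, and again a convention: barriers are counted from the minimum at the reactant end of the path; unless something else is named they are given in electronic energy, in the gas phase, at ωB97M-V/def2-TZVP//B3LYP-D3(BJ)/def2-SVP. The calculation gives a barrier of 82.3 kcal/mol in electronic energy above the minimum at the reactant end of the path at ωB97M-V/def2-TZVP//B3LYP-D3(BJ)/def2-SVP in the gas phase. Across the whole step it gives a reaction energy of 53.4 kcal/mol in electronic energy between the minima at the two ends of the path at ωB97M-V/def2-TZVP//B3LYP-D3(BJ)/def2-SVP in the gas phase.

We go through the guesses one by one. On the height of the climb, the blind forecast of 66.0 kcal/mol for the barrier in electronic energy above the minimum at the reactant end of the path at ωB97M-V/def2-TZVP//B3LYP-D3(BJ)/def2-SVP in the gas phase came out 16.3 kcal/mol too low. On where the saddle point lies along the path, the blind forecast that the transition state would be late holds: the transition state is late. On the bond being made, the blind forecast of 1.78 Å for N4-C5 at the transition state came out 0.15 Å too short, which counts as a hit. On the bond being given up, the forecast of 1.92 Å for N4-C6 came out 0.53 Å too short.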